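The bonds to make and to break can be read from the labels of `C[C:1]#[N+:7][N-:8]c1ccccc1.C[C:5]#[C:4]C=O>>C[c:1]1[n:7][n:8](-c2ccccc2)[c:5](C)[c:4]1C=O`: C1-C4 and N8-C5 have to be made, and no bond has to break outright. The step drawn here, read from left to right, is a 1,3-dipolar cycloaddition of a nitrile imine to an alkyne.

The nitrile imine `C[C:1]#[N+:7][N-:8]c1ccccc1` is an open chain of three heavy atoms, C1, N7 and N8. C1 carries a methyl group and is triple-bonded to N7, which bears a formal positive charge. N8, joined to N7 by a single bond, bears a formal negative charge and a phenyl group. Neither C1 nor N8 carries a hydrogen. The alkyne `C[C:5]#[C:4]C=O` has its triple bond between C4 and C5. C5 carries a methyl group and C4 carries a formyl group. The two alkyne carbons differ in what they carry, and the two ends of the nitrile imine differ as well. The labels fix the pairing as drawn: C1, the carbon end, joins C4, the carbon with the formyl group, and N8, the nitrogen end with the phenyl group, joins C5, the carbon with the methyl group. Each new bond links one end of the three-atom chain to one alkyne carbon. The two triple bonds, C1-N7 and C4-C5, both stand in the product as ring bonds. No atom leaves, and no hydrogen moves between the partners. The product `C[c:1]1[n:7][n:8](-c2ccccc2)[c:5](C)[c:4]1C=O` is a pyrazole, and what is new in it is a five-membered ring of C1, N7, N8, C5 and C4: C1 and C5 each bear a methyl group, N8 its phenyl group and C4 the formyl group.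

Both barriers are electronic energies in the gas phase, counted from the complex of the two partners, on geometries from B3LYP-D3(BJ)/def2-SVP. The barriers here count from the complex to which the two molecules first bind: at B3LYP-D3(BJ)/def2-SVP it lies 12.5 kcal/mol below them, and from them the barrier would read -1.3 kcal/mol, a negative number. The depth of the complex is no sharp number here: in a double-zeta basis close partners borrow each other's basis functions, and that lowers both the complex and the transition state by a few kcal/mol against the separated molecules. This step's barrier reads 11.2 kcal/mol at B3LYP-D3(BJ)/def2-SVP and 10.9 kcal/mol at B3LYP-D3(BJ)/def2-TZVP, a move by -0.3 kcal/mol. Its class, 153 steps computed alike, has a median of +0.8 kcal/mol for that change, with eight of ten from 0.0 kcal/mol to +1.3 kcal/mol: this step lies under the lower end of that span. The barrier at B3LYP-D3(BJ)/def2-SVP with the class's median added came within 0.8 kcal/mol of the barrier at B3LYP-D3(BJ)/def2-TZVP in eight of ten or more of these steps: allow for as much on a next step of the class. For this step the sum is 12.0 kcal/mol and the barrier at B3LYP-D3(BJ)/def2-TZVP 10.9 kcal/mol: 1.1 kcal/mol apart, outside the allowance; with nothing added the two barriers lie 0.3 kcal/mol apart; this step is one of the 153 steps counted.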